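The question is how high the barrier of this step is and how its number depends on the way it is quoted. In the reaction `N#Cc1cccc([CH2:6][OH:5])c1.C[C:8](C(F)(F)F)=[O:2]>>N#Cc1cccc([CH:6]=[O:5])c1.C[C@H:8](C(F)(F)F)[OH:2]`, the carbon C6 bears an aryl ring with a cyano group, the hydroxyl group O5-H5 and the hydrogen H6, while the carbonyl carbon C8 bears a methyl group and a trifluoromethyl group and is double-bonded to O2. As drawn, from left to right, this step is an uncatalysed transfer of two hydrogens from an alcohol to a carbonyl group. The bonds H6-C8 and H5-O2 form, H6-C6 and O5-H5 break, C6-O5 rises to a double bond and C8-O2 drops to a single bond.

The forecaster reasoned that both hydrogens would move in a single concerted motion. It reasoned that the organic partners alone would carry the electron reorganisation. The forecaster expected the trifluoromethyl group to make C8 accept a hydride readily. It thought that the aryl ring should support C6 and that the cyano group should remove part of that support. The forecaster concluded that the barrier would lie under that of a plain alcohol reducing a plain ketone and that it would stay above that of a catalysed process. The forecaster reasoned that reducing the ketone at the trifluoromethyl group would release more energy than reducing a typical carbonyl. It judged that making the conjugated aldehyde would cost only slightly more than an ordinary dehydrogenation. The forecaster concluded that the reaction should release energy on balance.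

The level is ωB97M-V/def2-TZVP//B3LYP-D3(BJ)/def2-SVP in the gas phase and the energies are given in electronic energy, unless something else is named; a barrier is counted from the separated molecules. On that footing the calculation finds a barrier of 24.9 kcal/mol in electronic energy above the separated molecules at ωB97M-V/def2-TZVP//B3LYP-D3(BJ)/def2-SVP in the gas phase. The blind forecast of 38.0 kcal/mol for the barrier in electronic energy above the separated molecules at ωB97M-V/def2-TZVP//B3LYP-D3(BJ)/def2-SVP in the gas phase lies 13.1 kcal/mol over the calculated value.

The enthalpy of activation is the enthalpy of the saddle point minus that of the separated molecules, with zero-point and thermal terms included. Zero-point energy brings a second figure, a barrier of 21.9 kcal/mol in electronic energy with zero-point energy above the separated molecules at ωB97M-V/def2-TZVP//B3LYP-D3(BJ)/def2-SVP in the gas phase. Enthalpy gives a barrier of 21.3 kcal/mol in enthalpy above the separated molecules at ωB97M-V/def2-TZVP//B3LYP-D3(BJ)/def2-SVP in the gas phase. Free energy comes next, with a barrier of 34.9 kcal/mol in free energy (harmonic, 1 atm) above the separated molecules at ωB97M-V/def2-TZVP//B3LYP-D3(BJ)/def2-SVP in the gas phase. The Grimme treatment of the low modes gives a barrier of 36.2 kcal/mol in free energy (low modes after Grimme, 1 atm) above the separated molecules at ωB97M-V/def2-TZVP//B3LYP-D3(BJ)/def2-SVP in the gas phase. The other standard state yields a barrier of 33.0 kcal/mol in free energy (harmonic, 1 M) above the separated molecules at ωB97M-V/def2-TZVP//B3LYP-D3(BJ)/def2-SVP in the gas phase. With the Grimme treatment, that standard state yields a barrier of 34.3 kcal/mol in free energy (low modes after Grimme, 1 M) above the separated molecules at ωB97M-V/def2-TZVP//B3LYP-D3(BJ)/def2-SVP in the gas phase.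

Turning to the level of theory, on the geometries optimised at B3LYP-D3(BJ)/def2-SVP, the saddle point's and those of the minima on both sides, the barrier in electronic energy above the separated molecules in the gas phase comes to 15.1 kcal/mol at B3LYP-D3(BJ)/def2-SVP, 23.9 kcal/mol at M06-2X/def2-TZVP, 17.7 kcal/mol at PBE0-D3(BJ)/def2-TZVP, 23.6 kcal/mol at ωB97X-D/6-311+G(d,p) and 24.9 kcal/mol at ωB97M-V/def2-TZVP. Set against the geometry's own level, in electronic energy in the gas phase, the change from B3LYP-D3(BJ)/def2-SVP to M06-2X/def2-TZVP//B3LYP-D3(BJ)/def2-SVP raises the barrier, counted from the separated molecules, by 8.9 kcal/mol. Likewise, in electronic energy in the gas phase, the change from B3LYP-D3(BJ)/def2-SVP to PBE0-D3(BJ)/def2-TZVP//B3LYP-D3(BJ)/def2-SVP raises the barrier, counted from the separated molecules, by 2.7 kcal/mol. In the third comparison, in electronic energy in the gas phase, the change from B3LYP-D3(BJ)/def2-SVP to ωB97X-D/6-311+G(d,p)//B3LYP-D3(BJ)/def2-SVP raises the barrier, counted from the separated molecules, by 8.5 kcal/mol.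

A continuum around the molecules is the last variation. Going from the gas phase to a conductor-like polarizable continuum model of acetonitrile at B3LYP-D3(BJ)/def2-SVP, in electronic energy, raises the barrier, counted from the separated molecules, by 2.5 kcal/mol. With a second model of the same solvent, going from the gas phase to the SMD (solvation model based on density) continuum model of acetonitrile at B3LYP-D3(BJ)/def2-SVP, in electronic energy, raises the barrier, counted from the separated molecules, by 1.7 kcal/mol. A second solvent comes next, where going from the gas phase to a conductor-like polarizable continuum model of toluene at B3LYP-D3(BJ)/def2-SVP, in electronic energy, raises the barrier, counted from the separated molecules, by 1.5 kcal/mol, and going from the gas phase to the SMD (solvation model based on density) continuum model of toluene at B3LYP-D3(BJ)/def2-SVP, in electronic energy, raises the barrier, counted from the separated molecules, by 1.3 kcal/mol.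

The path ends with a -5.2 kcal/mol reaction energy in electronic energy between the minima at the two ends of the path at ωB97M-V/def2-TZVP//B3LYP-D3(BJ)/def2-SVP in the gas phase. The optimisation level gives a -6.6 kcal/mol reaction energy in electronic energy between the minima at the two ends of the path at B3LYP-D3(BJ)/def2-SVP in the gas phase. The separate molecules give a -7.1 kcal/mol reaction energy in electronic energy between the separate, relaxed molecules of the two sides at ωB97M-V/def2-TZVP//B3LYP-D3(BJ)/def2-SVP in the gas phase. The blind forecast of -5.0 kcal/mol for the reaction energy in electronic energy between the separate, relaxed molecules of the two sides at ωB97M-V/def2-TZVP//B3LYP-D3(BJ)/def2-SVP in the gas phase lies 2.1 kcal/mol over the calculated value.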